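The bonds to be made and broken stand in the labels of the drawing: `C[CH:4]=[N+:3]=[N-:7].C[C:8]#[C:5]CO>>C[C@@H:4]1[N:3]=[N:7][C:5](CO)=[C:8]1C`. The step drawn here, read from left to right, is a 1,3-dipolar cycloaddition of a diazo compound to an alkyne. On the left is diazoethane, `C[CH:4]=[N+:3]=[N-:7]`: C4 carries a methyl group and a hydrogen and is double-bonded to N3, which bears the formal plus charge, while the terminal N7 bears the formal minus charge. Its partner is the alkyne `C[C:8]#[C:5]CO`, where C8 and C5 share the triple bond, C8 carries a methyl group and C5 a hydroxymethyl group. On the right is a single molecule, `C[C@@H:4]1[N:3]=[N:7][C:5](CO)=[C:8]1C`, a five-membered ring of C4, N3, N7, C5 and C8 with no formal charges. C4-C8 and N7-C5 are the new bonds. No pair of atoms is parted altogether: C4-N3 drops to a single bond, and C8-C5 is now a double bond. C4 ends up with four different neighbours, a methyl group, a hydrogen, N3 and C8, and is drawn with one defined configuration. A reaction energy is the difference between the separate, relaxed molecules of the two sides; both levels are run on one set of geometries, from B3LYP-D3(BJ)/def2-SVP; electronic energies in the gas phase are used throughout. At B3LYP-D3(BJ)/def2-SVP this step's reaction energy is -57.1 kcal/mol; at ωB97M-V/def2-TZVP it is -59.7 kcal/mol; that is a shift of -2.6 kcal/mol. Among the 479 steps counted for this class, the median shift is -2.4 kcal/mol and eight of ten fall between -4.2 kcal/mol and -0.6 kcal/mol; this step, one of those counted, lies inside that span. Given a further step of the class, its reaction energy at B3LYP-D3(BJ)/def2-SVP less 2.4 kcal/mol stands for the one at ωB97M-V/def2-TZVP, with a margin of 1.8 kcal/mol, as far as that span reaches from the median; the margin is on the shift between the two levels alone, not on how accurate either level is. For this step the rule yields -57.1 kcal/mol less 2.4 kcal/mol, that is -59.5 kcal/mol, against -59.7 kcal/mol at ωB97M-V/def2-TZVP; the difference, 0.2 kcal/mol, is inside the margin.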